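One group differs, and I start there. The alkene `C[C:5](C)=[CH:2]OC(F)(F)F` carries trifluoromethoxy on C2. The alkene `C[C:5](C)=[CH:2]C(F)F` carries difluoromethyl on that same atom. Nothing else changes. The partner in both reactions is `C=C/[CH:1]=[N+:4](/C)[O-:8]`, and C5 in both alkenes holds two methyl groups.

I write the trifluoromethoxy reaction out in full: `C=C/[CH:1]=[N+:4](/C)[O-:8].C[C:5](C)=[CH:2]OC(F)(F)F>>C=C[C@@H:1]1[N:4](C)[O:8][C@@H:2](OC(F)(F)F)[C:5]1(C)C`. I read the bonds off it. C1-C5 forms. O8-C2 forms. C1, N4, O8, C2 and C5 end up in a ring of five atoms. C1-N4 drops to a single bond, and C5-C2 drops to a single bond. The difluoromethyl reaction is drawn the same way, with its own group on C2.

Now I place the group. C2 is an atom that gains a bond, O8-C2, and the group sits directly on it. C5 gains the other new bond and stands one atom away from the group.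

The questions are clear. How high is the barrier in each member? How far has each new bond come at the transition state? What charge sits on C2 and on C5 there? Where does each reaction end?

I take the barrier question now, and I fix the ground rules for the energies. Unless something else is named, barriers are counted from the separated molecules and given in electronic energy, in the gas phase, at ωB97M-V/def2-TZVP//B3LYP-D3(BJ)/def2-SVP. In the calculation, from the difluoromethyl member to the trifluoromethoxy member the barrier in electronic energy above the separated molecules at ωB97M-V/def2-TZVP//B3LYP-D3(BJ)/def2-SVP in the gas phase goes up by 1.3 kcal/mol, from 19.2 kcal/mol to 20.5 kcal/mol.

Now I look inside each transition state, and I fix my terms for that. By bond order is meant the Wiberg bond order in the IAO basis, by charge the IAO charge, at B3LYP-D3(BJ)/def2-SVP. Along the path, the transition state is central in both members.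

The group stands on C2. The bond to ask about now is O8-C2. How far has it come in each member? Then C1-C5, on the other alkene carbon: how far has that one come? And what of the charges on C1 and O8, the reacting ends of the partner? The two members are about the same in the share of its change in bond order that C1-C5 has made, the share of its change in bond order that O8-C2 has made, the charge on C1 and the charge on O8, all at the transition state.

I turn to one member alone. In the difluoromethyl member, how do the two new bonds stand against each other? O8-C2 and C1-C5 are about equally far along at the transition state of the difluoromethyl member.

Now the alkene atoms, in both members. What charge sits on C2, the atom that bears the group? The charge on C2 at the transition state of the difluoromethyl member, -0.10 e, is more negative than that at the transition state of the trifluoromethoxy member, 0.11 e. And on C5, the other alkene carbon? The charge on C5 at the transition state of the trifluoromethoxy member, -0.04 e, is more negative than that at the transition state of the difluoromethyl member, -0.01 e.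

I go to the end of the step. Each product is a closed ring with its group on C2. How do the two reaction energies stand? The reaction energy in electronic energy between the separate, relaxed molecules of the two sides at ωB97M-V/def2-TZVP//B3LYP-D3(BJ)/def2-SVP in the gas phase for the difluoromethyl member, -28.9 kcal/mol, is higher than that for the trifluoromethoxy member, -35.8 kcal/mol.

The geometries came from a second method. How do the two barriers stand there? The barrier in electronic energy above the separated molecules at B3LYP-D3(BJ)/def2-SVP in the gas phase for the trifluoromethoxy member, 14.9 kcal/mol, is higher than that for the difluoromethyl member, 13.3 kcal/mol.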